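Looking at `C[C@H]1O[C@H:3]1[CH2:9][OH:4]` on the board, the forecaster thought at once of a fragmentation in which the hydroxymethyl group would leave as formaldehyde. We can read the bookkeeping straight off the drawing. C3 is a carbon of the three-membered epoxide ring, and it carries the methylene carbon C9, which carries O4 and its hydrogen H4. On the way to `C[C@@H]1[CH2:3]O1` and `[CH2:9]=[O:4]`, C3-C9 breaks, O4-H4 breaks, and C3-H4 forms. The methyl group stands on the other ring carbon and takes no part in any of these changes.

Let us follow the forecaster a little further before we look at anything computed. The forecaster reasoned that a hydrogen shift among so few atoms should be costly, since the hydrogen would have to travel a bent path between two atoms that are themselves moving apart. It thought that the developing carbonyl group would give back little until the carbon-carbon bond was almost gone. The forecaster judged the epoxide to be of small help, because C3 was expected to resist flattening. The forecaster argued that formaldehyde would offer no push as a leaving fragment, and that no relay through a wider ring of atoms would be available. For the geometry, the forecaster reasoned that C3-C9 would have to open a good deal so that H4 could bridge, while it expected O4-H4 to be only moderately stretched. The saddle point as a whole was expected to lie about midway between the two ends.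

Now we go to the optimised structures, beginning with geometry. The reacting atoms C3, C9, O4 and H4 form a ring of four atoms at the transition state. We take the carbon-carbon bond to begin with. The starting minimum shows a C3-C9 distance of 1.52 Å at the reactant end of the path, and the saddle point shows a C3-C9 distance of 1.98 Å at the transition state. The forecast of 2.15 Å for C3-C9 came out 0.17 Å too long.

Next we ask where the hydrogen is. The hydroxyl group starts with an O4-H4 distance of 0.97 Å at the reactant end of the path, and at the top of the path we find an O4-H4 distance of 1.36 Å at the transition state, beside a C3-H4 distance of 1.40 Å. On the oxygen side of the transfer, the forecast of 1.25 Å for O4-H4 came out 0.11 Å too short, which counts as a hit.

How far has each bond come by then? A word on conventions: the bond orders are of Wiberg's kind, in the IAO basis and the charges are IAO charges. By that count, O4-H4 stands at 75% of its change in bond order at the transition state, and C3-C9 stands at 60% of its change in bond order. For the new bond to carbon, C3-H4 stands at 28% of its change in bond order. The carbonyl partner shows a bond order of 1.19 for C9-O4. Over the whole set, the three forming and breaking bonds have made 54% of their change in bond order on average. As to where on the path the saddle point lies, the blind forecast that the transition state would be central holds: this is a central transition state.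

That leaves the height of the climb. For the convention, energies are given in electronic energy at B3LYP-D3(BJ)/def2-SVP in the gas phase, unless something else is named, and a barrier is counted from the minimum at the reactant end of the path. Between the two ends we have a reaction energy of 19.7 kcal/mol in electronic energy between the minima at the two ends of the path at B3LYP-D3(BJ)/def2-SVP in the gas phase. For the fragmentation through this four-atom ring the calculation gives a barrier in electronic energy above the minimum at the reactant end of the path at B3LYP-D3(BJ)/def2-SVP in the gas phase that comes to 96.8 kcal/mol. The blind forecast of 78.0 kcal/mol for the barrier in electronic energy above the minimum at the reactant end of the path at B3LYP-D3(BJ)/def2-SVP in the gas phase came out 18.8 kcal/mol too low.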